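The two substrates, `[CH2:3]=[CH:6][O:8][CH2:9]/[CH:4]=[CH:7]\CC#N` and `[CH2:3]=[CH:6][O:8][CH2:9]/[CH:4]=[CH:7]\c1cccc(Cl)c1`, share one reacting frame: a vinyl group on O8, and a chain that runs from O8 through C9 and C4 to C7. The one change sits on C7, an atom that gains a bond. In one member C7 carries a cyanomethyl group, joined through its methylene carbon with the cyano group beyond it. In the other C7 carries a 3-chlorophenyl group, its ring bonded directly to C7. As drawn, C3-C7 forms and O8-C9 breaks; C6-O8 and C9-C4 rise to double bonds, and C3-C6 and C4-C7 drop to single bonds. The aldehydes `C=C[C@@H](CC#N)CC=O` and `C=C[C@H](CC=O)c1cccc(Cl)c1` are the products, and in both members the reacting atoms form a ring of six atoms in a chair transition state.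

From the structures one would expect the saturated carbon spacer to insulate the cyano group from the alkene, and the cyanomethyl group should behave close to a plain alkyl group. The forecaster reasoned that the aryl ring would give up part of its conjugation with the C4-C7 double bond on the way to the transition state. The forecaster judged that the ring would stabilize the delocalized allyl fragment of the chair more effectively than the simple alkene. The forecaster thought that this gain would outweigh the lost conjugation and that the meta chlorine would only tune the ring. The forecaster concluded that the 3-chlorophenyl member would have the lower barrier and that a definite gap would separate the two members.

For the energies, the level is ωB97M-V/def2-TZVP//B3LYP-D3(BJ)/def2-SVP in the gas phase and the energies are given in electronic energy, unless something else is named; a barrier is counted from the reactant at its lowest located minimum. The blind forecast that the 3-chlorophenyl member would have the lower barrier does not hold: the barrier in electronic energy above the reactant at its lowest located minimum at ωB97M-V/def2-TZVP//B3LYP-D3(BJ)/def2-SVP in the gas phase for the 3-chlorophenyl member, 36.0 kcal/mol, is higher than that for the cyanomethyl member, 33.3 kcal/mol. As for the size of the gap, the blind forecast of 1.5 kcal/mol for the gap by which the 3-chlorophenyl member would lie below the other, both barriers taken in electronic energy above the reactant at its lowest located minimum at ωB97M-V/def2-TZVP//B3LYP-D3(BJ)/def2-SVP in the gas phase, came out 4.2 kcal/mol too large. Going from one member to the other, the barrier in electronic energy above the reactant at its lowest located minimum at ωB97M-V/def2-TZVP//B3LYP-D3(BJ)/def2-SVP in the gas phase of the 3-chlorophenyl member lies 2.7 kcal/mol above that of the cyanomethyl member.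

Each member's transition state comes next. The bond orders are of Wiberg's kind, in the IAO basis and the charges are IAO charges, at B3LYP-D3(BJ)/def2-SVP. The group stands on C7. The bond to ask about is the one closing there, and then O8-C9. At the transition state of the cyanomethyl member, O8-C9 is further along than C3-C7, and at the transition state of the 3-chlorophenyl member, C3-C7 is less advanced than O8-C9. On how evenly the bonds change, the synchronicity at the transition state of the cyanomethyl member, 0.74, is larger than that at the transition state of the 3-chlorophenyl member, 0.67. The two members are about the same in the mean share of their change in bond order that the two forming and breaking bonds have made, the charge on C3, the charge on O8, the charge on C9 and the charge on C7, all at the transition state. For the place of the saddle point along the path, the transition state is central in both members. At the end of the step, the reaction energy in electronic energy between the separate, relaxed molecules of the two sides at ωB97M-V/def2-TZVP//B3LYP-D3(BJ)/def2-SVP in the gas phase for the 3-chlorophenyl member, -15.8 kcal/mol, is higher than that for the cyanomethyl member, -19.7 kcal/mol. For the level that supplied the geometries, the barrier in electronic energy above the reactant at its lowest located minimum at B3LYP-D3(BJ)/def2-SVP in the gas phase for the 3-chlorophenyl member, 30.6 kcal/mol, is higher than that for the cyanomethyl member, 27.8 kcal/mol.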